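Let us start from the ring of atoms in which the bonds change, and put the whole reaction on the board: `Br[C:3]([CH:8]=[CH2:7])=[CH2:5].Clc1ccc(C[CH:4]=[O:1])cc1>>Clc1ccc(C[C@@H:4]2[CH2:5][C:3](Br)=[CH:8][CH2:7][O:1]2)cc1`. At the saddle point the reacting atoms form a ring, C5, C3, C8, C7, O1 and C4, and the transition state is endo. The step drawn here, read from left to right, is a hetero-Diels-Alder reaction of a diene with a heterodienophile.

We read the drawing atom by atom. The diene runs C5, C3, C8, C7, with the bromine on C3, and the aldehyde brings C4 and O1. Two bonds form: C5-C4 and C7-O1. C3-C8 rises to a double bond. C5-C3 and C8-C7 each drop to a single bond, and C4-O1 drops to a single bond. In the product we can count around a six-membered ring that holds one oxygen, with the bromine still on C3.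

The saddle point and the minima on both sides were optimised at B3LYP-D3(BJ)/def2-SVP, and every other level on our board is a single point on those geometries. That leaves us with three open questions. How high is the barrier at the geometry's own level? What does each other level give on the same structures? By how much does each one differ from the geometry's own level?

We fix the convention: the level is B3LYP-D3(BJ)/def2-SVP in the gas phase, the energies are given in electronic energy and a barrier is counted from the separated molecules, unless something else is named.

Now the barriers. In the calculation, level after level on the same structures (the saddle point and the minima on both sides, from B3LYP-D3(BJ)/def2-SVP), the barrier in electronic energy above the separated molecules in the gas phase reads 17.2 kcal/mol at B3LYP-D3(BJ)/def2-SVP, 21.2 kcal/mol at B3LYP-D3(BJ)/def2-TZVP, 15.4 kcal/mol at PBE0-D3(BJ)/def2-SVP, 18.4 kcal/mol at PBE0-D3(BJ)/def2-TZVP, 23.4 kcal/mol at ωB97M-V/def2-TZVP and 20.8 kcal/mol at ωB97X-D/def2-SVP.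

We turn to the other end of the step, the product against the reactants. We write down a reaction energy of -29.6 kcal/mol at B3LYP-D3(BJ)/def2-SVP in the gas phase, in electronic energy, between the separate, relaxed molecules of the two sides. Beside it goes a reaction energy of -22.8 kcal/mol at B3LYP-D3(BJ)/def2-TZVP//B3LYP-D3(BJ)/def2-SVP in the gas phase, in electronic energy, between the separate, relaxed molecules of the two sides. The next line on the board carries a reaction energy of -38.3 kcal/mol at PBE0-D3(BJ)/def2-SVP//B3LYP-D3(BJ)/def2-SVP in the gas phase, in electronic energy, between the separate, relaxed molecules of the two sides, and the line under it carries a reaction energy of -33.2 kcal/mol at PBE0-D3(BJ)/def2-TZVP//B3LYP-D3(BJ)/def2-SVP in the gas phase, in electronic energy, between the separate, relaxed molecules of the two sides. Then comes a reaction energy of -30.0 kcal/mol at ωB97M-V/def2-TZVP//B3LYP-D3(BJ)/def2-SVP in the gas phase, in electronic energy, between the separate, relaxed molecules of the two sides. The board closes this column with a reaction energy of -35.6 kcal/mol at ωB97X-D/def2-SVP//B3LYP-D3(BJ)/def2-SVP in the gas phase, in electronic energy, between the separate, relaxed molecules of the two sides.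

Back to the barriers, now each one held against the geometry's own level, in the same order as before. At the top of the column, going from B3LYP-D3(BJ)/def2-SVP to B3LYP-D3(BJ)/def2-TZVP//B3LYP-D3(BJ)/def2-SVP, in electronic energy in the gas phase, raises the barrier, counted from the separated molecules, by 4.0 kcal/mol. On the next line, going from B3LYP-D3(BJ)/def2-SVP to PBE0-D3(BJ)/def2-SVP//B3LYP-D3(BJ)/def2-SVP, in electronic energy in the gas phase, lowers the barrier, counted from the separated molecules, by 1.8 kcal/mol. On the line under it, going from B3LYP-D3(BJ)/def2-SVP to PBE0-D3(BJ)/def2-TZVP//B3LYP-D3(BJ)/def2-SVP, in electronic energy in the gas phase, raises the barrier, counted from the separated molecules, by 1.2 kcal/mol. Further down the board, going from B3LYP-D3(BJ)/def2-SVP to ωB97M-V/def2-TZVP//B3LYP-D3(BJ)/def2-SVP, in electronic energy in the gas phase, raises the barrier, counted from the separated molecules, by 6.2 kcal/mol. And for the entry that remains, going from B3LYP-D3(BJ)/def2-SVP to ωB97X-D/def2-SVP//B3LYP-D3(BJ)/def2-SVP, in electronic energy in the gas phase, raises the barrier, counted from the separated molecules, by 3.6 kcal/mol.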